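`Br[C:2]([CH:3]=[CH2:1])=[CH2:5].c1coc([CH:6]=[S:7])n1`

Start with the ring of six atoms in which the bonds change, the one that runs through C1, C3, C2, C5, S7 and C6 in this reaction: `Br[C:2]([CH:3]=[CH2:1])=[CH2:5].c1coc([CH:6]=[S:7])n1>>Br[C:2]1=[CH:3][CH2:1][C@H:6](c2ncco2)[S:7][CH2:5]1`. What do you read off the two sides? C1-C6 and C5-S7 are new bonds. C1-C3 and C2-C5 each drop to a single bond, C3-C2 rises to a double bond, and C6-S7 drops to a single bond. The bromine stays on C2 throughout. The step drawn here, read from left to right, is a hetero-Diels-Alder reaction of a diene with a thiocarbonyl compound. The transition state has the endo shape.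

So what is open? How high is the barrier, in which kind of energy, and from where do you count it? Let us fix a convention: what follows is electronic energy at ωB97M-V/def2-TZVP on geometries from B3LYP-D3(BJ)/def2-SVP in the gas phase, with each barrier counted from the separated molecules, wherever nothing else is named. On that footing the calculation gives a 7.6 kcal/mol barrier at ωB97M-V/def2-TZVP//B3LYP-D3(BJ)/def2-SVP in the gas phase, in electronic energy, above the separated molecules.

Now go through the kinds of energy, one at a time. With the zero-point term you have an 8.8 kcal/mol barrier at ωB97M-V/def2-TZVP//B3LYP-D3(BJ)/def2-SVP in the gas phase, in electronic energy with zero-point energy, above the separated molecules. Enthalpy comes next, with an 8.4 kcal/mol barrier at ωB97M-V/def2-TZVP//B3LYP-D3(BJ)/def2-SVP in the gas phase, in enthalpy, above the separated molecules. What about free energy? The free energy of activation is the Gibbs energy of the transition state minus that of the starting point, at a chosen temperature and standard state. Here the step has a 21.6 kcal/mol barrier at ωB97M-V/def2-TZVP//B3LYP-D3(BJ)/def2-SVP in the gas phase, in free energy (harmonic, 1 atm), above the separated molecules. Change the treatment of the low modes and you get a 22.7 kcal/mol barrier at ωB97M-V/def2-TZVP//B3LYP-D3(BJ)/def2-SVP in the gas phase, in free energy (low modes after Grimme, 1 atm), above the separated molecules. And the standard state? The harmonic figure becomes a 19.7 kcal/mol barrier at ωB97M-V/def2-TZVP//B3LYP-D3(BJ)/def2-SVP in the gas phase, in free energy (harmonic, 1 M), above the separated molecules, and its partner becomes a 20.8 kcal/mol barrier at ωB97M-V/def2-TZVP//B3LYP-D3(BJ)/def2-SVP in the gas phase, in free energy (low modes after Grimme, 1 M), above the separated molecules.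

Where else can the count begin? The calculation also has a 10.5 kcal/mol barrier at ωB97M-V/def2-TZVP//B3LYP-D3(BJ)/def2-SVP in the gas phase, in electronic energy, above the complex of the two partners. The free-energy counterpart is a 13.4 kcal/mol barrier at ωB97M-V/def2-TZVP//B3LYP-D3(BJ)/def2-SVP in the gas phase, in free energy (harmonic, 1 atm), above the complex of the two partners.

How far apart do the two zeros lie? Counted from the complex of the two partners the barrier in electronic energy at B3LYP-D3(BJ)/def2-SVP in the gas phase is 5.3 kcal/mol higher than counted from the separated molecules. The depth of the complex is no sharp number here: in a double-zeta basis close partners borrow each other's basis functions, and that lowers both the complex and the transition state by a few kcal/mol against the separated molecules.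

And where does the step lead? The step shows a -30.8 kcal/mol reaction energy at B3LYP-D3(BJ)/def2-SVP in the gas phase, in electronic energy, between the minima at the two ends of the path. The path has a -37.1 kcal/mol reaction energy at ωB97M-V/def2-TZVP//B3LYP-D3(BJ)/def2-SVP in the gas phase, in electronic energy, between the minima at the two ends of the path.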